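Look at the board with me and read this drawing from left to right: `C[S:6][O:2][CH2:5][C:8]#[C:1]C(F)(F)C(F)(F)F>>C[S@@:6](=[O:2])[C:1](C(F)(F)C(F)(F)F)=[C:8]=[CH2:5]`. The forecaster thought that a weak sulfenate ester was becoming a sulfoxide with a strong sulfur-oxygen linkage. The step drawn here, read from left to right, is a [2,3]-sigmatropic rearrangement of a propargylic sulfenate to an allenyl sulfoxide.

You have the same drawing, so let us read it together. What is bonded to what on the left? A methyl group is joined to S6, S6 to O2, O2 to the methylene carbon C5, and C5 to C8. C8 is triple-bonded to C1, and C1 carries the pentafluoroethyl group. And on the right? S6 keeps its methyl group and O2, and it is now joined to C1. C1, C8 and C5 form an allene, with C5 as the methylene end. Which bonds change? C1-S6 forms and C5-O2 breaks. C1-C8 goes from a triple to a double bond, C8-C5 rises to a double bond, and O2-S6 gains double-bond character. Five atoms make up the ring of the transition state: S6, O2, C5, C8 and C1.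

Where should the saddle point lie on this path? The forecaster reasoned that the product should lie well below the reactant. It concluded that the transition state should be early. The forecaster pictured the carbon-oxygen bond stretched only somewhat and the new carbon-sulfur bond still long. The forecaster judged both distances from that picture.

And how high should the climb be? The forecaster expected a facile rearrangement. It reasoned that the pentafluoroethyl group would pull electron density away from C1. It argued that C1 would then be a better acceptor for the incoming sulfur, and that the barrier would be a little lower for it.

Now open the calculation. For every energy that comes next, unless something else is named, barriers are counted from the minimum at the reactant end of the path and given in electronic energy, in the gas phase, at ωB97M-V/def2-TZVP//B3LYP-D3(BJ)/def2-SVP. Start with the two ends of the path, where the calculation has a reaction energy of -5.6 kcal/mol in electronic energy between the minima at the two ends of the path at ωB97M-V/def2-TZVP//B3LYP-D3(BJ)/def2-SVP in the gas phase. And the climb between them? Here the calculation gives a barrier that comes to 14.8 kcal/mol in electronic energy above the minimum at the reactant end of the path at ωB97M-V/def2-TZVP//B3LYP-D3(BJ)/def2-SVP in the gas phase. The blind forecast of 17.0 kcal/mol for the barrier in electronic energy above the minimum at the reactant end of the path at ωB97M-V/def2-TZVP//B3LYP-D3(BJ)/def2-SVP in the gas phase proved 2.2 kcal/mol too high.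

Now go to the saddle point itself. What about the new bond? The optimised structure has C1-S6 at 2.07 Å at the transition state, against C1-S6 at 1.87 Å at the product end of the path. The blind forecast of 2.45 Å for C1-S6 at the transition state proved 0.38 Å too long. And the bond that breaks? It starts from C5-O2 at 1.42 Å at the reactant end of the path and reaches C5-O2 at 1.78 Å at the transition state. The forecast of 1.95 Å for C5-O2 proved 0.17 Å too long.

What do the bonds themselves say? By bond order is meant the Wiberg bond order in the IAO basis, by charge the IAO charge, at B3LYP-D3(BJ)/def2-SVP. You find a C1-S6 bond order of 0.58 at the transition state and a C5-O2 bond order of 0.55. Around the rest of the ring you read a C8-C5 bond order of 1.38, an O2-S6 bond order of 1.08 and a C1-C8 bond order of 2.12. And the charges? Sulfur starts with a charge of 0.33 e on S6 at the reactant end of the path and reaches a charge of 0.81 e on S6 at the transition state. Its oxygen neighbour starts with a charge of -0.49 e on O2 at the reactant end of the path and reaches a charge of -0.64 e on O2 at the transition state.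

Last question: where on the path does the saddle point stand? C1-S6 has covered 76% of the way to its product bond order, and C5-O2 has covered 43% of the way to its product bond order. On average the two forming and breaking bonds stand at 60% of their change in bond order. The blind forecast that the transition state would be early does not hold: the saddle point is central.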